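The forecaster could see the structures, the bonds that change, the level and the medium; it could see no number of the calculation. The reaction as drawn is `C[C:3]#[N+:2][CH2-:7].COC(OC)[C:5]#[C:9]C>>COC(OC)[C:5]1=[C:9](C)[C:3](C)=[N:2][CH2:7]1`. As drawn, from left to right, this step is a 1,3-dipolar cycloaddition of a nitrile ylide to an alkyne. Partner A is `[CH2-:7][N+:2]#[C:3]C`, which bears N2, C3 and C7, and partner B is `C[C:9]#[C:5]C(OC)OC`, which bears C5 and C9. In partner A, N2 stands between C3, which bears a methyl group, and the methylene end C7. In partner B, C5 and C9 are joined by the triple bond; C9 bears a methyl group, and C5 bears a carbon with two methoxy groups. As drawn, C3-C9 and C7-C5 form in this step. The product holds a five-membered ring with a carbon-nitrogen double bond and a carbon-carbon double bond.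

The forecaster reasoned, probably mistakenly, that C7 would be the strongly nucleophilic end of the dipole; in such a nitrile ylide the more nucleophilic end is usually the nitrile carbon, C3. On the same probably mistaken premise, it judged C3 to be the electrophilic end. The forecaster thought that C5 would be the slightly more electrophilic alkyne carbon, and that C9 would be somewhat richer in electrons, though the acetal and methyl groups probably polarise the triple bond the other way. It expected C7 to pair with C5 in a facile addition. From those premises, the forecaster reasoned that a strong nucleophile meeting a mild acceptor should give two unequal forming bonds, with C7-C5 the shorter and C3-C9 the longer. It expected an easy climb from the complex of the two partners. The forecaster reasoned that an easy climb and a very exothermic ring closure should give a transition state resembling the reactants. It expected both partners to stay nearly linear there, and it expected the forming bonds to be long. The forecaster concluded that this transition state would be early.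

The optimised saddle point has a single imaginary frequency of 291i cm-1. One forming bond joins C3 to C9, and the structure has C3-C9 measuring 2.48 Å at the transition state. The forecast of 2.70 Å for C3-C9 was 0.22 Å too long. The other joins C7 to C5, and the structure has C7-C5 measuring 2.51 Å. The forecast of 2.25 Å for C7-C5 was 0.26 Å too short. The finished ring has C3-C9 measuring 1.49 Å at the product end of the path and C7-C5 measuring 1.51 Å.

How far have the bonds come? Charges are IAO charges and bond orders are Wiberg bond orders in the IAO basis, at B3LYP-D3(BJ)/def2-SVP. The forming bonds show a C3-C9 bond order of 0.19 at the transition state and a C7-C5 bond order of 0.18. The bonds of the partners show a C9-C5 bond order of 2.58 and a C7-N2 bond order of 1.48. On average the two forming bonds stand at 18% of their change in bond order, and the structure has a synchronicity of 0.99 at the transition state. The blind forecast that the transition state would be early holds: this is an early transition state. Along the path the bonds change in one stage.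

The frontier orbitals of the two partners are the next question. Partner A has the HOMO of partner A at -5.3 eV at B3LYP-D3(BJ)/def2-SVP and the LUMO of partner A at -0.1 eV at B3LYP-D3(BJ)/def2-SVP. Partner B has the HOMO of partner B at -7.1 eV at B3LYP-D3(BJ)/def2-SVP and the LUMO of partner B at 0.9 eV at B3LYP-D3(BJ)/def2-SVP. The gap from the HOMO of partner B to the LUMO of partner A at B3LYP-D3(BJ)/def2-SVP, 7.0 eV, is larger than the gap from the HOMO of partner A to the LUMO of partner B at B3LYP-D3(BJ)/def2-SVP, 6.3 eV. What happens to the charge on each partner? Partner A has given up 0.12 e of charge at the transition state, and partner B has taken up 0.12 e of charge at the transition state.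

What does the climb cost? Energies are given in electronic energy with zero-point energy at ωB97M-V/def2-TZVP//B3LYP-D3(BJ)/def2-SVP in the gas phase, unless something else is named, and a barrier is counted from the complex of the two partners. Reshaping partner A costs an electronic distortion energy of partner A of 9.1 kcal/mol at B3LYP-D3(BJ)/def2-SVP in the gas phase. Reshaping partner B costs an electronic distortion energy of partner B of 8.1 kcal/mol at B3LYP-D3(BJ)/def2-SVP in the gas phase. Against these stands an electronic interaction energy of -12.2 kcal/mol between the two distorted partners at the transition state at B3LYP-D3(BJ)/def2-SVP in the gas phase. The step as a whole has a reaction energy of -88.1 kcal/mol in electronic energy with zero-point energy between the minima at the two ends of the path at ωB97M-V/def2-TZVP//B3LYP-D3(BJ)/def2-SVP in the gas phase. Counted another way, the calculation gives a 4.9 kcal/mol barrier in electronic energy above the separated molecules at B3LYP-D3(BJ)/def2-SVP in the gas phase. The climb from the complex comes to a 12.5 kcal/mol barrier in electronic energy with zero-point energy above the complex of the two partners at ωB97M-V/def2-TZVP//B3LYP-D3(BJ)/def2-SVP in the gas phase. The blind forecast of 9.0 kcal/mol for the barrier in electronic energy with zero-point energy above the complex of the two partners at ωB97M-V/def2-TZVP//B3LYP-D3(BJ)/def2-SVP in the gas phase was 3.5 kcal/mol too low.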